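The bonds to be made and broken are read from the labelled reaction `CC[C:8](=[CH2:5])[N-:7][N+:9]#[C:3]c1ccccc1>>CC[C:8]1=[N:7][N:9]=[C:3](c2ccccc2)[CH2:5]1`. The step drawn here, read from left to right, is a 1,5-electrocyclisation of an N-vinyl nitrile imine. The reactant `[CH2:5]=[C:8](CC)[N-:7][N+:9]#[C:3]c1ccccc1` is one open chain whose five reacting atoms, C5, C8, N7, N9 and C3, are joined in that sequence. At one end stands C5, a methylene carbon with two hydrogens and a double bond to C8. C8 carries the ethyl group and is bonded to N7. N7 bears the formal negative charge and has only two neighbours, C8 and N9. N9 bears the formal positive charge and is joined to C3 by a triple bond. C3, at the other end of the chain, carries the phenyl group. C5 and C3 are not bonded to each other in the reactant. The new bond C3-C5 forms between them, and it is the one bond that forms; no bond breaks. C3-C5 links the two ends of the chain, so a ring closes. Within the chain, C8-C5 drops to a single bond, N7-C8 rises to a double bond, and the triple bond C3-N9 becomes a double bond. N7-N9 is drawn as a single bond on both sides of the reaction. The product `CC[C:8]1=[N:7][N:9]=[C:3](c2ccccc2)[CH2:5]1` is a neutral five-membered ring with two adjacent nitrogens and no formal charges; C5 is now a ring methylene between C3 and C8, which keep the phenyl and ethyl groups. Gas phase, electronic energies, barriers from the reactant at its lowest located minimum; the geometries come from B3LYP-D3(BJ)/def2-SVP. This step's barrier is 17.2 kcal/mol at B3LYP-D3(BJ)/def2-SVP and 13.5 kcal/mol at ωB97M-V/def2-TZVP: it moves by -3.7 kcal/mol. That move has a median of -3.3 kcal/mol in its class (99 steps computed alike) and runs from -4.6 kcal/mol to -2.9 kcal/mol in eight of ten: this step lies inside that span. In eight of ten or more of these steps the class's median, added to the barrier at B3LYP-D3(BJ)/def2-SVP, gave the barrier at ωB97M-V/def2-TZVP to within 1.3 kcal/mol: on a next step of the class computed alike allow for that much. For this step the sum is 13.9 kcal/mol and the barrier at ωB97M-V/def2-TZVP 13.5 kcal/mol: 0.4 kcal/mol apart, within the allowance; without the median added the miss is 3.7 kcal/mol; this step is one of the 99 steps counted.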